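Let us start with the bonds that have to be made and broken in `C[N:3]1[CH2:9][CH:2]=[C:5](C(=O)C(F)(F)F)[CH2:1]1>>C[n:3]1[cH:9][cH:2][c:5](C(=O)C(F)(F)F)[cH:1]1.[H][H]`: H9-H1 forms, and H9-C9 and C1-H1 break. As drawn, from left to right, this step is a loss of dihydrogen from a five-membered ring (a 1,4-elimination across the ring).

Now take the molecules one by one. What do you have on the left? The reactant, `C[N:3]1[CH2:9][CH:2]=[C:5](C(=O)C(F)(F)F)[CH2:1]1`, is a five-membered ring with one nitrogen and four carbons. Walk round it with me: N3, C9, C2, C5, C1, and back to N3. N3 carries a methyl group. C9 and C1 are methylene carbons, each with two hydrogens, and each is bonded directly to N3. C2 and C5 are joined by the one carbon-carbon double bond of the ring.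

Which hydrogens leave? H9 is bound to C9 and H1 is bound to C1, one from each methylene carbon. Each of these two carbons keeps its other hydrogen.

What stands next to the reacting atoms? You have N3 between C9 and C1, with its methyl group. On the far side, C9 is bonded to C2, which bears one hydrogen. C1 is bonded to C5, which bears the ring's other substituent, a trifluoroacetyl group: a ketone carbonyl whose carbon also carries a trifluoromethyl group. So the two carbons that give up hydrogen differ in their neighbours: C1 stands next to the carbon with the carbonyl group, and C9 next to a carbon with a hydrogen.

And on the right? The product `C[n:3]1[cH:9][cH:2][c:5](C(=O)C(F)(F)F)[cH:1]1` has the same five ring atoms, now with no methylene carbon left: C9, C2 and C1 carry one hydrogen each, and C5 carries the trifluoroacetyl group. The methyl group stays on N3. The other product, `[H][H]`, is dihydrogen, made of H9 and H1.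

What happens to the ring bonds? Write the product with localised bonds. C9-C2 rises to a double bond, C5-C1 rises to a double bond, and C2-C5 drops to a single bond. As for the two hydrogens, H9 trades C9 for H1, and H1 trades C1 for H9.

Counted from the minimum at the reactant end of the path, the energies are electronic, at B3LYP-D3(BJ)/def2-SVP in the gas phase; how far a bond has come is measured by the share made of its change in Wiberg bond order from end to end of the path. This step's barrier is 44.4 kcal/mol and its reaction energy -0.8 kcal/mol. The saddle point in numbers: H9-H1 1.12 Å (bond order 0.38), H9-C9 1.52 Å (bond order 0.46) and C1-H1 1.46 Å (bond order 0.50). At the saddle point the three forming and breaking bonds have come 44% of their way on the mean; its class, 128 steps computed alike, has a median of 47%, with eight of ten from 45% to 55%: this step lies at the lower edge of that span. Cut in two at their median reaction energy, +10.1 kcal/mol, these steps part so: the less uphill half has its saddle points at a median of 45%, the other half at 48%: in this class the bonds have come less far at the saddle points of the less uphill steps; this step is of the less uphill half. Beside two other classes computed alike, from the most downhill on, each with its median reaction energy and the median of how far the bonds have come at its saddle points: a 1,3-dipolar cycloaddition of a nitrile oxide to an alkyne, 118 steps: -76.2 kcal/mol, 18%; a [3,3]-sigmatropic rearrangement of an allylic imidate to an amide (the Overman type), 90 steps: -19.1 kcal/mol, 45%; this step's class, 128 steps: +10.1 kcal/mol, 47%.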